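Notes to self on one step, drawn as `C[S:2](C)=O.Fc1cc(F)cc([C:4](=[O:9])[O:7][OH:1])c1>>C[S:2](C)(=O)=[O:1].Fc1cc(F)cc([C:4]([OH:9])=[O:7])c1`.

The forecaster pictured the sulfur lone pair attacking O1 along the axis of O1-O7, with that bond expected to lengthen and break.

As drawn, from left to right, this step is an oxidation of a sulfoxide to a sulfone by a peracid.

Partner A is `C[S:2](C)=O`, which bears S2, and partner B is `[O:9]=[C:4]([O:7][OH:1])c1cc(F)cc(F)c1`, which bears O1, H1, C4, O7 and O9.

Reading the drawing: S2 carries two methyl groups and one oxygen. In partner B, O1 bears H1 and is joined to O7. O7 is joined to C4, C4 carries O9 by a double bond, and C4 also bears a ring with two fluorine atoms. Two bonds form, S2-O1 and H1-O9. Two bonds break, O1-H1 and O1-O7. On the product side, O7-C4 rises to a double bond and C4-O9 drops to a single bond.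

Now the reasoning toward a barrier. The forecaster reasoned that a sulfoxide sulfur would be a weak nucleophile because the oxygen already on it would withdraw density. The forecaster assumed that the two methyl groups would give only modest donation. It reasoned that the two fluorine atoms should pull density out of the carbonyl and weaken O1-O7. The forecaster expected this to make O1 more electrophilic and the departing acid a better leaving group. The forecaster argued that bringing two molecules into a tight cyclic geometry would carry an entropic cost. The forecaster concluded that these effects would combine into one figure for the free-energy barrier.

Then the saddle geometry. The forecaster pictured O1-O7 substantially stretched at the transition state. It expected S2-O1 to be still long. The forecaster expected H1 to sit mostly on O1, and it guessed a length for the H1-O9 contact as well. The forecaster judged that making and breaking would be about equally advanced, and it concluded that the transition state would be central.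

Over to the calculation. Barriers are counted from the separated molecules; unless something else is named they are given in free energy (harmonic, 1 atm), in the gas phase, at ωB97M-V/def2-TZVP//B3LYP-D3(BJ)/def2-SVP. The path has a single stage.

How high is that one saddle? The electronic climb comes out as a barrier of 4.3 kcal/mol in electronic energy above the separated molecules at B3LYP-D3(BJ)/def2-SVP in the gas phase. What does each partner pay to get there? The electronic distortion energy of partner A at B3LYP-D3(BJ)/def2-SVP in the gas phase, 1.7 kcal/mol, is smaller than that of partner B, 22.0 kcal/mol. Between the two partners the calculation finds an electronic interaction energy of -19.3 kcal/mol between the two distorted partners at the transition state at B3LYP-D3(BJ)/def2-SVP in the gas phase. Now the climb in free energy, where the computed value is a barrier of 25.7 kcal/mol in free energy (harmonic, 1 atm) above the separated molecules at ωB97M-V/def2-TZVP//B3LYP-D3(BJ)/def2-SVP in the gas phase. The blind forecast of 26.0 kcal/mol for the barrier in free energy (harmonic, 1 atm) above the separated molecules at ωB97M-V/def2-TZVP//B3LYP-D3(BJ)/def2-SVP in the gas phase came out 0.3 kcal/mol too high, which counts as a hit. For the whole step, from one side of the drawing to the other, the calculation has a -70.1 kcal/mol reaction energy in free energy (harmonic, 1 atm) between the separate, relaxed molecules of the two sides at ωB97M-V/def2-TZVP//B3LYP-D3(BJ)/def2-SVP in the gas phase.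

Next, the geometry of the saddle. The peroxide link starts as O1-O7 measuring 1.43 Å at the reactant end of the path and then stands as O1-O7 measuring 1.78 Å at the transition state. For the new sulfur-oxygen contact, the optimised structure has S2-O1 measuring 2.13 Å. The forecast of 2.00 Å for S2-O1 came out 0.13 Å too short, which counts as a hit. On the proton's side the same structure has O1-H1 measuring 1.01 Å and H1-O9 measuring 1.69 Å. The forecast of 1.55 Å for H1-O9 came out 0.14 Å too short.

Electrons next. By bond order is meant the Wiberg bond order in the IAO basis, by charge the IAO charge, at B3LYP-D3(BJ)/def2-SVP. For sulfur the calculation sets 1.07 e on S2 at the reactant end of the path beside 1.30 e on S2 at the transition state. For O1 the comparison sets -0.33 e on O1 at the reactant end of the path beside -0.47 e on O1 at the transition state. At O7 the pair is -0.16 e on O7 at the reactant end of the path and -0.33 e on O7 at the transition state.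

Then the bonds themselves. For the two forming bonds, the bond order of S2-O1 at the transition state, 0.33, is larger than that of H1-O9, 0.13. For the two breaking bonds, the bond order of O1-O7 at the transition state, 0.53, is smaller than that of O1-H1, 0.73. How far has each one come? S2-O1 has covered 30% of the way to its product bond order at the transition state, and H1-O9 has covered 11% of the way to its product bond order. O1-O7 has covered 46% of the way to its product bond order, and O1-H1 has covered 5% of the way to its product bond order. On average the four forming and breaking bonds stand at 23% of their change in bond order. On the sequence, along the path S2-O1 lags behind O1-O7. Along the path H1-O9 and O1-H1 change together.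

On where the saddle sits along the path: the blind forecast that the transition state would be central does not hold: the transition state is early.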